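`C[C:8]#[CH:1].C1CC1[S:2][OH:5]>>C/[CH:8]=[CH:1]/[S@:2](C1CC1)=[O:5]`

`C[C:8]#[CH:1].COC(=O)C[S:2][OH:5]>>COC(=O)C[S@:2](/[CH:1]=[CH:8]/C)=[O:5]`

The two reactions drawn here belong to one class: read from left to right, each is a syn addition of a sulfenic acid to an alkyne over five centres, giving the vinyl sulfoxide.

The single change between the two structures is the group on S2: a cyclopropyl ring in the cyclopropyl member, a (methoxycarbonyl)methyl group in the (methoxycarbonyl)methyl member. Everything else in the drawings is shared. The alkyne in both is propyne: C1 is the terminal carbon and keeps its own hydrogen, and C8 is the internal carbon bearing the methyl group. The other partner is a sulfenic acid, with S2 singly bonded to O5 and O5 carrying H5. In the cyclopropyl member, S2 is attached directly to a carbon of the three-membered ring. In the (methoxycarbonyl)methyl member, S2 is attached to a methylene carbon, and that methylene carries the methyl ester. Bonds for both reactions: C1-S2 forms, C8-H5 forms, O5-H5 breaks. C8-C1 is triple in the alkyne and double in the product. The varied group sits right on a reacting atom, S2, which takes on the new bond to C1; none of the group's own bonds changes. The products are vinyl sulfoxides: S2 carries its group, C1 and a doubly bonded O5, with the methyl group and S2 on opposite sides of C8-C1.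

No lower barrier is named where the two lie within 1.0 kcal/mol; both media use one set of geometries, optimised in the gas phase; both members' barriers are counted from the separated molecules; every barrier below is an electronic energy at B3LYP-D3(BJ)/def2-SVP. For the cyclopropyl member the barrier in the gas phase is 11.8 kcal/mol, for the (methoxycarbonyl)methyl member it is 13.7 kcal/mol; between the two lies a gap of 1.9 kcal/mol, the cyclopropyl member being the lower. In a conductor-like polarizable continuum model of toluene one finds a barrier of 13.9 kcal/mol for the cyclopropyl member and of 14.7 kcal/mol for the (methoxycarbonyl)methyl member; with 0.8 kcal/mol between the two, the barriers are too close to call. The barriers move by +2.1 kcal/mol for the cyclopropyl member and by +1.0 kcal/mol for the (methoxycarbonyl)methyl member between the gas phase and the conductor-like model of toluene; taken as the (methoxycarbonyl)methyl member's barrier less the cyclopropyl member's, the gap is +1.9 kcal/mol in the gas phase and +0.8 kcal/mol in the conductor-like model of toluene, a move of 1.1 kcal/mol. Across 274 counted pairs of 197 reactions in this class, 1.8 kcal/mol is the median size of a barrier's move and 0.2 kcal/mol that of a gap's; eight of ten gaps move by 0.4 kcal/mol or less; of the 119 pairs whose gap is called in the gas phase, the order in the conductor-like model of toluene is the same in 111, the reverse in none and too close to call in 8; this pair is among those counted. As for a further pair of this class, the gap in the conductor-like model of toluene is usually found within 0.4 kcal/mol of the gap in the gas phase; a barrier by itself moves by 1.8 kcal/mol in the median, at least twice as far as a gap (0.2 kcal/mol); how true the continuum model is lies outside these numbers. Here the gap moves by 1.1 kcal/mol, which is beyond the allowance of 0.4 kcal/mol; and the order that is called in the gas phase cannot be called in the conductor-like model of toluene.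

How often such an estimate holds was counted on some computed cases of the class; for further cases it may hold less often.

Outside that comparison, on the same geometries, the more reliable ωB97M-V/def2-TZVP gives gas-phase barriers of 19.0 kcal/mol for the cyclopropyl member and 19.8 kcal/mol for the (methoxycarbonyl)methyl member. By those values the two barriers are too close to rank.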